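A: One bond has to break in `FC(F)(F)O[C@H:3]1[CH:7]=[CH:2][S:1]1>>FC(F)(F)O/[CH:3]=[CH:7]/[CH:2]=[S:1]`, and that bond is S1-C3; the drawing shows no new bond between atoms.

B: What happens to the rest of the ring?

A: The reactant holds a four-membered ring of S1, C2, C7 and C3, with the trifluoromethoxy group on C3. With S1-C3 broken, the drawn product is an open chain running from C3 through C7 and C2 to S1. In the same step, C2-C7 drops to a single bond, while C7-C3 and S1-C2 each rise to a double bond.

B: Which atoms end the chain?

A: C3 stands at one end and carries the oxygen of that group. S1 stands at the other end, doubly bonded to C2.

B: What class does that make it?

A: The step drawn here, read from left to right, is a four-electron ring opening of a 2H-thiete.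

B: Where do the structures for the energies come from?

A: The saddle point and the minima on both sides were optimised at B3LYP-D3(BJ)/def2-SVP in the gas phase. The other two levels, B3LYP-D3(BJ)/6-31G(d) and ωB97X-D/6-311+G(d,p), are single points on those geometries. Throughout, unless the sentence names something else, read every energy as electronic energy at B3LYP-D3(BJ)/def2-SVP in the gas phase and every barrier as measured from the reactant at its lowest located minimum.

B: Then two questions stay open. How high is this saddle point above the reactant, and what does each change of level do to that height? Take the shifts before the barriers. What happens on going to the other basis set?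

A: Going from B3LYP-D3(BJ)/def2-SVP to B3LYP-D3(BJ)/6-31G(d)//B3LYP-D3(BJ)/def2-SVP, in electronic energy in the gas phase, moves the barrier, counted from the reactant at its lowest located minimum, by 0.0 kcal/mol: the two values count as about the same.

B: And on going to the other functional with its larger name, the remaining level?

A: Going from B3LYP-D3(BJ)/def2-SVP to ωB97X-D/6-311+G(d,p)//B3LYP-D3(BJ)/def2-SVP, in electronic energy in the gas phase, raises the barrier, counted from the reactant at its lowest located minimum, by 5.9 kcal/mol.

B: Now the heights themselves, beginning with the level of the geometry. What does the ring opening cost there?

A: The calculation gives a barrier that comes to 13.9 kcal/mol in electronic energy above the reactant at its lowest located minimum at B3LYP-D3(BJ)/def2-SVP in the gas phase. Next in the same order comes a barrier that comes to 13.9 kcal/mol in electronic energy above the reactant at its lowest located minimum at B3LYP-D3(BJ)/6-31G(d)//B3LYP-D3(BJ)/def2-SVP in the gas phase. The remaining level yields a barrier that comes to 19.8 kcal/mol in electronic energy above the reactant at its lowest located minimum at ωB97X-D/6-311+G(d,p)//B3LYP-D3(BJ)/def2-SVP in the gas phase.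

B: What separates the open chain from the ring, taking the levels in that order again?

A: The step starts with a reaction energy that comes to -12.5 kcal/mol in electronic energy between the reactant and the product, each at its lowest located minimum at B3LYP-D3(BJ)/def2-SVP in the gas phase. Beside it stands a reaction energy that comes to -12.6 kcal/mol in electronic energy between the reactant and the product, each at its lowest located minimum at B3LYP-D3(BJ)/6-31G(d)//B3LYP-D3(BJ)/def2-SVP in the gas phase. The third value is a reaction energy that comes to -7.7 kcal/mol in electronic energy between the reactant and the product, each at its lowest located minimum at ωB97X-D/6-311+G(d,p)//B3LYP-D3(BJ)/def2-SVP in the gas phase.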